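Let us put both acyl azides on the board, `CC[C@@H:5](CC(=O)OC)[C:8](=O)[N:6]=[N+:9]=[N-:2]` and `CC[C@H:5]([C:8](=O)[N:6]=[N+:9]=[N-:2])C(C)C`. In both, C8 carries the carbonyl oxygen and the azide chain N6, N9, N2. C5 sits on C8 and bears a hydrogen and an ethyl group. We change one thing: the remaining group on C5, (methoxycarbonyl)methyl in one member and isopropyl in the other. C5 is a reacting atom, and the changed group stands directly on it. In the (methoxycarbonyl)methyl member the ester group is attached to C5 through one methylene. We write the step for that member as `CC[C@@H:5](CC(=O)OC)[C:8](=O)[N:6]=[N+:9]=[N-:2]>>CC[C@@H:5](CC(=O)OC)[N:6]=[C:8]=O.[N:9]#[N:2]`. C5-N6 forms, C5-C8 and N6-N9 break, and N9 and N2 leave as dinitrogen. The same bonds change in the isopropyl member.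

The forecaster reasoned that C5 would carry some positive character while bridging C8 and N6. It expected an isopropyl group to support that charge better than a methylene bearing an ester. The forecaster argued that the ester would pull electron density from C5 through the methylene and would make C5 a poorer migrating group. It also thought that a contact between the ester carbonyl oxygen and C8 could stabilise the reactant. The forecaster concluded that the isopropyl member would have the lower barrier and that the one carbon between the ester and C5 would limit the gap.

What follows is electronic energy at ωB97M-V/def2-TZVP on geometries from B3LYP-D3(BJ)/def2-SVP in the gas phase wherever nothing else is named, with each barrier counted from the reactant at its lowest located minimum. On the order of the two barriers, the blind forecast that the isopropyl member would have the lower barrier holds: the barrier in electronic energy above the reactant at its lowest located minimum at ωB97M-V/def2-TZVP//B3LYP-D3(BJ)/def2-SVP in the gas phase for the (methoxycarbonyl)methyl member, 26.8 kcal/mol, is higher than that for the isopropyl member, 25.5 kcal/mol. In the calculation, the barrier in electronic energy above the reactant at its lowest located minimum at ωB97M-V/def2-TZVP//B3LYP-D3(BJ)/def2-SVP in the gas phase of the (methoxycarbonyl)methyl member lies 1.3 kcal/mol above that of the isopropyl member. The size of that gap: the blind forecast of 1.5 kcal/mol for the gap by which the isopropyl member would lie below the other, both barriers taken in electronic energy above the reactant at its lowest located minimum at ωB97M-V/def2-TZVP//B3LYP-D3(BJ)/def2-SVP in the gas phase, came out 0.2 kcal/mol too large, which counts as a hit.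

Now we look at the two transition states. By bond order is meant the Wiberg bond order in the IAO basis, at B3LYP-D3(BJ)/def2-SVP. We start with the bond that C5 gains. At the transition state of the (methoxycarbonyl)methyl member, C5-N6 is less advanced than N6-N9, and N6-N9 is further along than C5-N6 at the transition state of the isopropyl member. Then we turn to the bond that C5 loses. At the transition state of the (methoxycarbonyl)methyl member, C5-C8 is less advanced than N6-N9, and N6-N9 is further along than C5-C8 at the transition state of the isopropyl member.

Where on the path do the two saddle points sit? The transition state is early in both members. And how do the bonds compare across the pair, one at a time? The two members are about the same in the mean share of their change in bond order that the three forming and breaking bonds have made, the share of its change in bond order that C5-N6 has made, the share of its change in bond order that C5-C8 has made, the share of its change in bond order that N6-N9 has made and the synchronicity, all at the transition state.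

Now the end of the step, with dinitrogen gone. The reaction energy in electronic energy between the separate, relaxed molecules of the two sides at ωB97M-V/def2-TZVP//B3LYP-D3(BJ)/def2-SVP in the gas phase for the isopropyl member, -54.4 kcal/mol, is lower than that for the (methoxycarbonyl)methyl member, -52.9 kcal/mol.

One question remains: how far does the effect hang on the method? The barrier in electronic energy above the reactant at its lowest located minimum at B3LYP-D3(BJ)/def2-SVP in the gas phase for the isopropyl member, 33.8 kcal/mol, is lower than that for the (methoxycarbonyl)methyl member, 35.1 kcal/mol.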